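I start with `c1cc(-c2n[c:6]([C:8]([NH:4][c:2]3sc4ccccc4[n:3]3)=[O:1])[n:7]n2-c2ccc(S(=O)(=O)N)cc2)ccc1`, case A. I begin at the sulfonamide end. A benzene ring carries that group, and opposite it sits a nitrogen of a triazole ring. This five-membered ring holds a phenyl on one carbon and, on C6, the carbonyl carbon C8. C6 lies between ring nitrogens, and N7 is among them. C8 bears O1 and N4. N4 carries H4 and C2. C2 belongs to a benzothiazole, bonded to sulfur and to N3.

Then I take `[NH:15]([C:12]([C:10]1(CCCC1)NC(=O)Nc1ccc(cc1)Br)=[O:9])[c:13]1cncc[cH:14]1`, case B. I walk in from the bromine. A bromophenyl ring holds a urea, and the far nitrogen of that urea sits on C10 of a cyclopentane. C10 also carries the carbonyl carbon C12, which bears O9 and N15. N15 carries H15 and C13. C13 lies in a pyridine ring, bonded to C14.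

I lay the pair side by side. Each axis joins a carbonyl carbon to a nitrogen that bears a hydrogen and an aromatic ring carbon. The surroundings differ. C8 hangs on an aromatic ring carbon, while C12 hangs on a saturated ring carbon that also holds the urea nitrogen. N4 meets a five-membered ring with sulfur in it, and N15 meets a six-membered ring.

In each the step is a rotation around the bond from carbon to nitrogen of an N-aryl amide. I need numbers for the walk. The neural network potential OrbMol v2 provided both geometries and energies. I name the stages the outset, the top and the finish.

Case A goes first. At the outset C2 of case A stands on the side of O1, and at the finish H4 does. The dihedral angle O1-C8-N4-H4 of case A moves from about 180° through 72° at the top to about 5°. The torsion angle O1-C8-N4-C2 of case A is about 0° at the outset, -66° at the top and about -170° at the finish. At the top C2 and H4 of case A straddle the carbonyl plane and lean toward O1. C8-N4 of case A moves from 1.37 Å through 1.44 Å at the top to 1.38 Å. The sum of the three bond angles at N4 of case A goes from 360° at the outset to about 345° at the top and to 360° at the finish. I look beyond the axis. The group joined through C6-C8 of case A turns as well. The tilt about C6-C8, counted from flat, of case A reads about 5° at the top, against about 10° at the outset and about 70° at the finish. The twist about N4-C2 (zero when flat) of case A reads about 25° at the top, against about 0° at the outset and about 10° at the finish.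

Now I walk case B the same way. C13 and H15 of case B trade places: C13 is on the side of O9 at the outset, H15 at the finish. The torsion angle O9-C12-N15-H15 of case B is about 175° at the outset, 71° at the top and about 0° at the finish. At the top the dihedral angle O9-C12-N15-C13 of case B comes to -58°; it is about 5° at the outset and about -155° at the finish. At the top C13 and H15 of case B straddle the carbonyl plane and lean toward O9. C12-N15 of case B goes from 1.36 Å at the outset to 1.45 Å at the top and to 1.37 Å at the finish. The sum of the three bond angles at N15 of case B moves from 360° through about 340° at the top to 356°. C12-C10 of case B moves from 1.54 Å through 1.53 Å at the top to 1.54 Å. A turn about N15-C13 of case B comes with the motion. The twist about N15-C13 (zero when flat) of case B is about 25° at the outset, about 35° at the top and about 55° at the finish.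

I turn to the energy. Energies are gas-phase electronic energy, measured from the first minimum. I read off a saddle point 19.0 kcal/mol above the start for case A and a barrier of 13.6 kcal/mol for case B. One starting conformer of each molecule was followed. The second minimum of case A sits 7.7 kcal/mol above the first. The second minimum of case B sits 3.8 kcal/mol above the first. I note 11.3 kcal/mol for the reverse step of case A and 9.8 kcal/mol for the reverse step of case B.

Which of the pair climbs higher? Case B passes over a barrier 5.4 kcal/mol lower than that of case A. What else sets them apart? The molecules differ in more than the groups beside the axis. I keep the walk in view as drawn. One transition state was computed per molecule, and others may exist. Last, I note where the energies stand. The potential imitates ωB97M-V in def2-TZVPD.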